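`C[C:4]1=[CH:10][CH2:7][S:9](=O)(=O)[CH2:8][CH:5]=[C:2]1C#N>>C/[C:4]([CH:10]=[CH2:7])=[C:2](\C#N)[CH:5]=[CH2:8].O=[S:9]=O`

`C[C:4]1=[CH:10][CH2:7][S:9](=O)(=O)[CH2:8][CH:5]=[C:2]1c1ccoc1>>C/[C:4]([CH:10]=[CH2:7])=[C:2](\c1ccoc1)[CH:5]=[CH2:8].O=[S:9]=O`

Read from left to right, both reactions drawn here are of one class: each is a cheletropic loss of sulfur dioxide from a 2,7-dihydrothiepine 1,1-dioxide to a hexa-1,3,5-triene whose middle double bond is cis along the chain.

Common to the cyano member and the 3-furyl member are the ring skeleton, the sulfonyl group and the methyl group. Each reactant is a seven-membered ring of six carbons and one sulfur. The sulfur, S9, bears two oxygens and stands between the methylene carbons C7 and C8. C7 is bonded to C10, and C10 is double-bonded to C4, which bears the methyl group. C8 is bonded to C5, and C5 is double-bonded to C2. A single bond joins C4 and C2 and closes the ring. In both reactions C7-S9 and C8-S9 break, and no bond forms between atoms that were unconnected. Along the carbon chain, C7-C10, C4-C2 and C5-C8 each rise to a double bond, and C10-C4 and C2-C5 each drop to a single bond. The one group that changes stands on C2: the cyano member has a cyano group there, bonded through its carbon, and the 3-furyl member has a five-membered furan ring, bonded through a carbon that has no bond to the ring oxygen. C2 keeps its three neighbours. Its bonds C4-C2 and C2-C5 change order, and it stands two bonds from C8, the carbon whose bond to S9 breaks. Each reaction gives sulfur dioxide, made up of S9 and its two oxygens, and an open-chain triene with methylene ends C7 and C8, the methyl group on C4 and the varied group on C2.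

A gap is called only where it is larger than 1.0 kcal/mol; the geometries come from B3LYP-D3(BJ)/def2-SVP for both levels; all barriers here are electronic energies in the gas phase; the zero of both barriers is the reactant at its lowest located minimum.

At B3LYP-D3(BJ)/def2-SVP one finds a barrier of 21.3 kcal/mol for the cyano member and of 22.2 kcal/mol for the 3-furyl member: the two lie 0.9 kcal/mol apart, too close to call.

For the cyano member the barrier at B3LYP-D3(BJ)/def2-TZVP is 26.1 kcal/mol, for the 3-furyl member it is 27.2 kcal/mol: the cyano member has the lower one, by 1.1 kcal/mol.

The cyano member's barrier moves by +4.8 kcal/mol from B3LYP-D3(BJ)/def2-SVP to B3LYP-D3(BJ)/def2-TZVP, the 3-furyl member's by +5.0 kcal/mol; taken as the 3-furyl member's barrier less the cyano member's, the gap is +0.9 kcal/mol at B3LYP-D3(BJ)/def2-SVP and +1.1 kcal/mol at B3LYP-D3(BJ)/def2-TZVP, a move of 0.2 kcal/mol.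

Taking the counted pairs of the class together, 128 pairs of 92 reactions, a barrier's move has a median size of 4.9 kcal/mol, a gap's move one of 0.2 kcal/mol, and eight of ten gaps move by no more than 0.6 kcal/mol; the order that is called at B3LYP-D3(BJ)/def2-SVP, in 67 pairs, stands at B3LYP-D3(BJ)/def2-TZVP in 60, is turned round in none and is too close to call in 7; this pair is one of those counted.

As for a further pair of this class, the estimate of the gap at B3LYP-D3(BJ)/def2-TZVP is the gap at B3LYP-D3(BJ)/def2-SVP, to within 0.6 kcal/mol in eight cases of ten; a barrier by itself moves by 4.9 kcal/mol in the median, at least twice as far as a gap (0.2 kcal/mol); these numbers leave aside how near either level comes to the truth.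

This pair's gap moves by 0.2 kcal/mol, within the 0.6 kcal/mol that eight of ten keep; at B3LYP-D3(BJ)/def2-SVP the two are too close to call; at B3LYP-D3(BJ)/def2-TZVP the cyano member has the lower barrier.

How often such an estimate holds was counted on some computed cases of the class; for further cases it may hold less often.

On the same geometries the more reliable ωB97M-V/def2-TZVP gives barriers of 37.7 kcal/mol for the cyano member and 39.5 kcal/mol for the 3-furyl member.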